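`CC(C)O[C:3]1=[CH:5][CH2:2][CH2:7]1`

The bonds that have to change are C2-C7, C2-C5, C3-C7 and C5-C3, in `CC(C)O[C:3]1=[CH:5][CH2:2][CH2:7]1>>CC(C)O[C:3]([CH:5]=[CH2:2])=[CH2:7]`. As drawn, from left to right, this step is an electrocyclic ring opening of a cyclobutene.

The starting material, `CC(C)O[C:3]1=[CH:5][CH2:2][CH2:7]1`, is a cyclobutene with one substituent, and its labels are all on the ring. Going round the four-membered ring, the atoms run C3, C5, C2, C7, and C7 is bonded back to C3. The one double bond of the ring is C5-C3. C3 carries no hydrogen: besides its two ring bonds, it holds the oxygen of an isopropyl ether. That oxygen links C3 to the central carbon of the isopropyl group, which bears two methyl groups. None of the bonds in that group appears among the bonds that change. C5 carries one hydrogen, and it is held to C2 by a single bond. C2 and C7 are both methylene carbons with two hydrogens each, and the single bond between them, C2-C7, contains neither of the two alkene carbons.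

Now the changes, bond by bond. C2-C7 breaks, and that is the one connection lost in this reaction. C2-C5 rises to a double bond. C3-C7 rises to a double bond. C5-C3 drops to a single bond. No two atoms that start unconnected end up bonded, and no hydrogen moves from one carbon to another.

The product, `[CH2:2]=[CH:5][C:3](=[CH2:7])OC(C)C`, is an open chain in which the ring is gone. What is new in it is a pair of carbon-carbon double bonds linked through C5-C3, with C2 and C7 as terminal methylene ends, C5 holding its one hydrogen, and C3 holding the isopropyl ether oxygen.

In this class one molecule passes through the saddle point; level, geometries and harmonic frequencies: B3LYP-D3(BJ)/def2-SVP; an ideal gas, 298.15 K, 1 atm; barriers count from the reactant at its lowest located minimum. From electronic to Gibbs free energy a barrier adds three changes: zero-point energy, thermal enthalpy, and entropy times minus the temperature. The barrier goes from 37.8 kcal/mol in electronic energy to 35.6 kcal/mol in free energy: by -2.2 kcal/mol. By itself the entropy term is -0.2 kcal/mol: on one molecule's way to the saddle point, translation and nearly all rotation stay as they were. 208 reactions counted for the class: a median correction of -1.8 kcal/mol, four in five between -2.5 kcal/mol and -1.3 kcal/mol; here it lies inside that range. For a further reaction of the class: its electronic barrier less 1.8 kcal/mol, margin 0.7 kcal/mol: enough in at least four of five counted reactions. What the median correction gives here, 36.0 kcal/mol, misses the computed 35.6 kcal/mol by 0.4 kcal/mol: inside the margin.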